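`O=c1o[cH:8][cH:6][cH:3][c:7]1F.COc1ccc([C:1]#[CH:4])cc1>>COc1ccc([C:1]2=[CH:4][C@H:8]3OC(=O)[C@:7]2(F)[CH:3]=[CH:6]3)cc1`

`O=c1o[cH:8][cH:6][cH:3][c:7]1F.[CH:1]#[CH:4]>>O=C1O[C@H:8]2[CH:6]=[CH:3][C@:7]1(F)[CH:1]=[CH:4]2`

Read from left to right, both reactions drawn here are of one class: each is a Diels-Alder reaction of a 2-pyrone with an alkyne.

Same in both: the pyrone, a six-membered ring made of the ring oxygen, the carbonyl carbon and the carbons C7, C3, C6 and C8. Fluorine sits on C7, right beside the carbonyl carbon. C3, C6 and C8 each carry a hydrogen, and C8 is bonded to the ring oxygen. The diene runs C7, C3, C6, C8, with its double bonds drawn at C7-C3 and C6-C8. Also the same: the partner is a terminal alkyne with its triple bond at C1-C4 and a hydrogen on C4.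

Two bonds form in each reaction, C7-C1 and C8-C4, and no bond is drawn as breaking. C7-C3 drops to a single bond, C6-C8 drops to a single bond, C3-C6 rises to a double bond, and C1-C4 drops to a double bond.

The one change is the group on C1, an atom that gains a bond. In the 4-methoxyphenyl member, C1 carries a benzene ring with a methoxy group at the position opposite the alkyne. In the hydrogen member, C1 carries a hydrogen, and the partner is acetylene.

Each product is a bridged bicycle with bridgeheads C7 and C8, linked by three two-atom bridges: the ester link, C3-C6 and C1-C4. Fluorine stays on bridgehead C7, and the group on C1 stands next to it.

Both members' barriers are counted from the separated molecules; at 1.0 kcal/mol or less a gap counts as too close to call; the level and the medium stay the same throughout: B3LYP-D3(BJ)/def2-SVP, in the gas phase; no structure is optimised anew for the other kind of energy: geometries and harmonic frequencies are those of B3LYP-D3(BJ)/def2-SVP; the free energies are for 298.15 K, each molecule taken as an ideal gas at 1 atm; at the saddle point the two molecules move as one: of two molecules' translation and rotation only one molecule's is left, and the free energy counts that loss where the electronic energy does not. In electronic energy one finds a barrier of 13.7 kcal/mol for the 4-methoxyphenyl member and of 17.4 kcal/mol for the hydrogen member: the 4-methoxyphenyl member has the lower barrier, by 3.7 kcal/mol. The barriers in free energy are 27.1 kcal/mol for the 4-methoxyphenyl member and 28.9 kcal/mol for the hydrogen member; the 4-methoxyphenyl member's is the lower by 1.8 kcal/mol. Going from electronic energy to free energy, the barrier of the 4-methoxyphenyl member moves by +13.4 kcal/mol, that of the hydrogen member by +11.5 kcal/mol; the gap, the hydrogen member's barrier less the 4-methoxyphenyl member's, goes from +3.7 kcal/mol to +1.8 kcal/mol: a move of 1.9 kcal/mol. Over 533 counted pairs, made of 315 reactions of this class, the median size of a barrier's move is 13.3 kcal/mol, that of a gap's move 0.6 kcal/mol; 1.9 kcal/mol or less is the move of eight gaps in ten; where the gap is called in electronic energy, in 344 pairs, the order holds in free energy in 265, turns in 4 and is too close to call in 75; this pair is one of those counted. Turning to a further pair of the class, the gap in free energy is estimated as the gap in electronic energy, plus or minus 1.9 kcal/mol in eight cases of ten; the barriers themselves move at least twice as far: 13.3 kcal/mol in the median against 0.6 kcal/mol; what is counted is what the change of the kind of energy does to a pair's gap, not the error of the harmonic treatment. With 1.9 kcal/mol, the move of this pair's gap lies within the allowance of 1.9 kcal/mol; the order of the two holds, with the 4-methoxyphenyl member the lower in electronic energy as in free energy.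

How often such an estimate holds was counted on some computed cases of the class; for further cases it may hold less often.

Outside that comparison, on the same geometries, the more reliable ωB97M-V/def2-TZVP gives electronic barriers of 20.7 kcal/mol for the 4-methoxyphenyl member and 21.3 kcal/mol for the hydrogen member. By those values the two barriers are too close to rank. In free energy, by the same corrections as above, they become 34.1 kcal/mol for the 4-methoxyphenyl member and 32.8 kcal/mol for the hydrogen member, so there the hydrogen member has the lower barrier, the reverse of the order found above.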